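Read from the structures as drawn, the reaction is `C/[C:4](=[CH:5]/[C:9](C(F)(F)F)=[O:3])[O:2][C:6](=O)c1ccoc1>>C[C:4](/[CH:5]=[C:9](/C(F)(F)F)[O:3][C:6](=O)c1ccoc1)=[O:2]`. The step drawn here, read from left to right, is a 1,5-shift of an acyl group between the two oxygens of an enol ester of a 1,3-dicarbonyl compound. In the reactant `C/[C:4](=[CH:5]/[C:9](=[O:3])C(F)(F)F)[O:2][C:6](=O)c1ccoc1`, C4 carries a methyl group and is joined by a double bond to C5, which bears one hydrogen. C4 also carries O2, the ester oxygen that links this chain to C6. C6 is the carbonyl carbon of the acyl group: besides O2 it bears a second oxygen, doubly bonded and unlabelled, and a five-membered furan ring, attached through a ring carbon that has no bond to the ring oxygen. At the other end of the chain, C5 is joined by a single bond to C9, and C9 bears a trifluoromethyl group and a double bond to O3. O3 is a ketone oxygen with no bond to any atom besides C9.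

Between these atoms, one bond forms and one breaks: O3-C6 forms and O2-C6 breaks. The chain that joins the two oxygens changes its bond orders in the same step. C9-C5 rises to a double bond and C4-O2 rises to a double bond, while O3-C9 drops to a single bond and C5-C4 drops to a single bond. The furan ring, the methyl group and the trifluoromethyl group keep all their bonds as drawn, and so does the second oxygen on C6.

The product `C[C:4](=[O:2])/[CH:5]=[C:9](\[O:3][C:6](=O)c1ccoc1)C(F)(F)F` is an enol ester in which O3 now bears the acyl group, C9 now holds the double bond to C5, and C4 is now the carbonyl carbon of a methyl ketone with O2 as its oxygen.

Counted from the reactant at its lowest located minimum; in this class one molecule passes through the saddle point; all at B3LYP-D3(BJ)/def2-SVP, geometries and harmonic frequencies too, as an ideal gas at 298.15 K and 1 atm. From electronic to Gibbs free energy a barrier adds three changes: zero-point energy, thermal enthalpy, and entropy times minus the temperature. This reaction's barrier: 16.9 kcal/mol in electronic energy, 16.7 kcal/mol in free energy; the correction is -0.2 kcal/mol. Over 213 counted reactions of the class: a median of +0.7 kcal/mol, -0.2 kcal/mol to +1.6 kcal/mol for four in five; here it lies at the lower end of that range. Among these reactions a correction of +0.7 kcal/mol brought the electronic barrier to the one in free energy, within a margin of 0.9 kcal/mol, in at least four cases in five. For this reaction the sum is 17.6 kcal/mol, the computed barrier 16.7 kcal/mol: a gap of 0.9 kcal/mol, inside the margin.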